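Which bonds have to be made and broken in `O=[N+]([O-])/[CH:6]=[CH:2]/[CH:7]=[CH2:5].c1cc(C[CH:8]=[O:3])ccn1>>O=[N+]([O-])[C@H:6]1[CH:2]=[CH:7][CH2:5][C@H:8](Cc2ccncc2)[O:3]1`? C5-C8 forms and C6-O3 forms. In the drawn structures, C8-O3 drops to a single bond, C2-C6 drops to a single bond and C5-C7 drops to a single bond, while C7-C2 rises to a double bond.

What do the two molecules bring to this? The nitro group stands on C6, at one end of the chain C6, C2, C7, C5, and C5 is the methylene end of that chain. C8 is the aldehyde carbon, O3 is its oxygen, and a methylene group ties C8 to the pyridine ring. The product therefore holds a new ring of six atoms as drawn: C6, C2, C7, C5, C8 and O3. As drawn, from left to right, this step is a hetero-Diels-Alder reaction of a diene with a heterodienophile.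

Where does the calculation stand on this path? At the saddle point the reacting atoms form a ring of six atoms, and the shape is exo. The saddle point and the minima on both sides were optimised at B3LYP-D3(BJ)/def2-SVP, and every other level in this text is a single point on those geometries.

Two questions are open. How high is the barrier at each level, and how far does each number lie from the one at the geometry's own level? The level is B3LYP-D3(BJ)/def2-SVP in the gas phase, the energies are given in electronic energy and a barrier is counted from the separated molecules, unless something else is named.

Begin with the shifts, and with the level that keeps the basis set of the geometry and takes another functional. In electronic energy in the gas phase, the change from B3LYP-D3(BJ)/def2-SVP to PBE0-D3(BJ)/def2-SVP//B3LYP-D3(BJ)/def2-SVP lowers the barrier, counted from the separated molecules, by 2.1 kcal/mol. Now keep that functional and change the basis set. In electronic energy in the gas phase, the change from B3LYP-D3(BJ)/def2-SVP to PBE0-D3(BJ)/def2-TZVP//B3LYP-D3(BJ)/def2-SVP raises the barrier, counted from the separated molecules, by 1.6 kcal/mol.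

A third functional comes next, with one basis set and then with another. In electronic energy in the gas phase, the change from B3LYP-D3(BJ)/def2-SVP to ωB97X-D/6-311+G(d,p)//B3LYP-D3(BJ)/def2-SVP raises the barrier, counted from the separated molecules, by 5.7 kcal/mol. With the second basis set, in electronic energy in the gas phase, the change from B3LYP-D3(BJ)/def2-SVP to ωB97X-D/def2-TZVP//B3LYP-D3(BJ)/def2-SVP raises the barrier, counted from the separated molecules, by 7.5 kcal/mol.

What are the barriers themselves? Starting from the geometry's own level and keeping the same order, with the saddle point and the minima on both sides kept as optimised at B3LYP-D3(BJ)/def2-SVP, the barrier in electronic energy above the separated molecules in the gas phase comes to 20.3 kcal/mol at B3LYP-D3(BJ)/def2-SVP, 18.2 kcal/mol at PBE0-D3(BJ)/def2-SVP, 21.9 kcal/mol at PBE0-D3(BJ)/def2-TZVP, 26.0 kcal/mol at ωB97X-D/6-311+G(d,p) and 27.8 kcal/mol at ωB97X-D/def2-TZVP.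

Now the energy of the whole step, from the two reactants to the product. The step has a reaction energy of -32.2 kcal/mol between the separate, relaxed molecules of the two sides, in electronic energy at B3LYP-D3(BJ)/def2-SVP in the gas phase. Next in the same order stands a reaction energy of -40.7 kcal/mol between the separate, relaxed molecules of the two sides, in electronic energy at PBE0-D3(BJ)/def2-SVP//B3LYP-D3(BJ)/def2-SVP in the gas phase. With the basis set changed comes a reaction energy of -34.3 kcal/mol between the separate, relaxed molecules of the two sides, in electronic energy at PBE0-D3(BJ)/def2-TZVP//B3LYP-D3(BJ)/def2-SVP in the gas phase. The third functional brings a reaction energy of -32.6 kcal/mol between the separate, relaxed molecules of the two sides, in electronic energy at ωB97X-D/6-311+G(d,p)//B3LYP-D3(BJ)/def2-SVP in the gas phase. The list closes with a reaction energy of -31.0 kcal/mol between the separate, relaxed molecules of the two sides, in electronic energy at ωB97X-D/def2-TZVP//B3LYP-D3(BJ)/def2-SVP in the gas phase.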